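Let us read the drawn step together: `c1c(cc2c(ncnc2c1)Nc1cccc(c1)Br)NC(=O)[C@H]1O[CH:9]1.[CH:3](=[CH2:7])C#N>>c1c(Br)cccc1Nc1ncnc2c1cc(cc2)NC([C@@H]1[C@@H:9](O1)[CH2:7][CH:3]C#N)=O`. What sits on the reacting atoms? The substrate holds a three-membered ring of two carbons and one oxygen. C9 is one of those carbons: it is bonded to the ring oxygen, and it carries one hydrogen and an unpaired electron. The other ring carbon, right next to C9, bears the amide carbonyl, and the amide nitrogen links to a fused ring system. In the acrylonitrile, C3 bears the cyano group and one hydrogen, while C7 is the methylene end of the double bond.

The step is an addition of a carbon radical to an alkene with an acceptor group.

Which bonds have to change? C9-C7 forms, and C7-C3 falls to a single bond. Does anything break? As drawn, nothing does, and the three-atom ring stays closed. In the product, the unpaired electron sits on C3, beside the cyano group.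

So you have three questions. How long are these two bonds at the transition state? How large is the barrier? Where does the step finish?

Take the geometry. The optimised transition state has C9-C7 of length 2.35 Å at the saddle point and C7-C3 measuring 1.35 Å at the saddle. Beside these stand C7-C3 measuring 1.33 Å at the path's start, C7-C3 measuring 1.49 Å at the end of the path and C9-C7 measuring 1.52 Å in the path's last minimum.

Now the energies: the measure is gas-phase electronic energy, from the two partners' complex. Both geometries and energies rest on the neural network potential OrbMol v2. How high is the climb? For this addition, the calculation returns a barrier that comes to 5.5 kcal/mol. And where does the step finish? The computed answer is a reaction energy that comes to -34.4 kcal/mol between the minima at either end. The start is one located arrangement of the partners, in one conformer, which need not be the lowest. The potential aims to copy ωB97M-V with def2-TZVPD.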